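The bonds to be made and broken in `CC(C)(c1cccc(Cl)c1)[C:2]#[CH:8].C[B:1](Cl)[Cl:4]>>CC(C)(c1cccc(Cl)c1)/[C:2](=[CH:8]/[Cl:4])[B:1](C)Cl` are C2-B1 and C8-Cl4, which form, and B1-Cl4, which breaks. As drawn, from left to right, this step is a haloboration of an alkyne, boron and the halogen adding to one side over four centres. In the alkyne, C8 carries a hydrogen atom, and C2 is joined to a carbon that bears two methyl groups and a chlorinated benzene ring. Boron atom B1 starts with a methyl group and two chlorine atoms. In the product, B1 holds that methyl group, one chlorine atom and C2, and Cl4 is bonded to C8. C2-C8 is drawn as a triple bond on the left and as a double bond on the right.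

The saddle point and the minima on both sides were optimised at B3LYP-D3(BJ)/def2-SVP, and every other level is a single point on those geometries. How high is the saddle point above the two reactants? What do the other levels give on the same structures? Unless something else is named, barriers are counted from the separated molecules and given in electronic energy, in the gas phase, at B3LYP-D3(BJ)/def2-SVP. For the optimised saddle point, the calculation gives a 15.1 kcal/mol barrier above the separated molecules, in electronic energy at B3LYP-D3(BJ)/def2-SVP in the gas phase. The opening single point yields a 19.2 kcal/mol barrier above the separated molecules, in electronic energy at M06-2X/6-311+G(d,p)//B3LYP-D3(BJ)/def2-SVP in the gas phase. A change of functional on the same basis set brings an 18.9 kcal/mol barrier above the separated molecules, in electronic energy at ωB97X-D/6-311+G(d,p)//B3LYP-D3(BJ)/def2-SVP in the gas phase. The last single point keeps that functional on another basis set and yields a 20.8 kcal/mol barrier above the separated molecules, in electronic energy at ωB97X-D/def2-TZVP//B3LYP-D3(BJ)/def2-SVP in the gas phase.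

What energy separates the two sides of the step? Set against the reactants, the product comes out with a -18.1 kcal/mol reaction energy between the separate, relaxed molecules of the two sides, in electronic energy at B3LYP-D3(BJ)/def2-SVP in the gas phase. The opening single point on these minima gives a -13.3 kcal/mol reaction energy between the separate, relaxed molecules of the two sides, in electronic energy at M06-2X/6-311+G(d,p)//B3LYP-D3(BJ)/def2-SVP in the gas phase. The next one gives a -15.3 kcal/mol reaction energy between the separate, relaxed molecules of the two sides, in electronic energy at ωB97X-D/6-311+G(d,p)//B3LYP-D3(BJ)/def2-SVP in the gas phase. The last one gives a -14.6 kcal/mol reaction energy between the separate, relaxed molecules of the two sides, in electronic energy at ωB97X-D/def2-TZVP//B3LYP-D3(BJ)/def2-SVP in the gas phase.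

How far does each single-point barrier stand from the barrier at the geometry's own level? The three levels are taken in the same order as before. With B3LYP-D3(BJ)/def2-SVP as the reference, M06-2X/6-311+G(d,p)//B3LYP-D3(BJ)/def2-SVP gives a barrier, counted from the separated molecules, that is 4.1 kcal/mol higher, in electronic energy in the gas phase. For the second single point, with B3LYP-D3(BJ)/def2-SVP as the reference, ωB97X-D/6-311+G(d,p)//B3LYP-D3(BJ)/def2-SVP gives a barrier, counted from the separated molecules, that is 3.8 kcal/mol higher, in electronic energy in the gas phase. For the third, with B3LYP-D3(BJ)/def2-SVP as the reference, ωB97X-D/def2-TZVP//B3LYP-D3(BJ)/def2-SVP gives a barrier, counted from the separated molecules, that is 5.7 kcal/mol higher, in electronic energy in the gas phase.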